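Question: which bonds change in this step between labelled atoms, and what barrier does the step have?

In the reactant `C/[N:7]=[CH:8]/[C:4](C1CC1)=[CH:1]\[O:3][SiH:6](C)C`, O3 carries a silyl group whose silicon, Si6, bears one hydrogen and two methyl groups. On its other side, O3 is bonded to C1, a carbon with one hydrogen that is double-bonded to C4. C4 carries a cyclopropyl group, a three-membered carbon ring, and is joined by a single bond to C8. C8 also bears one hydrogen and is double-bonded to N7, which carries a methyl group. The chain from O3 through C1, C4 and C8 to N7 has five atoms, with Si6 on its oxygen end. The product drawn is `C[N:7](/[CH:8]=[C:4](/C1CC1)[CH:1]=[O:3])[SiH:6](C)C`.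

The step drawn here, read from left to right, is a 1,5-shift of a silyl group from oxygen to nitrogen.

N7-Si6 forms and O3-Si6 breaks. Along the chain, C1-O3 rises to a double bond and C4-C1 drops to a single bond. C8-C4 rises to a double bond and N7-C8 drops to a single bond. New in the product are a nitrogen bearing silicon, methyl and C8 on three single bonds, and a formyl group on C4, with C1 bearing its hydrogen and the doubly bonded O3.

In this class one molecule passes through the saddle point; its barriers here are measured from the reactant at its lowest located minimum, at B3LYP-D3(BJ)/def2-SVP, on that level's own geometries and harmonic frequencies, the gas ideal at 1 atm, 298.15 K. From electronic to Gibbs free energy a barrier adds three changes: zero-point energy, thermal enthalpy, and entropy times minus the temperature. The electronic barrier of this step, 5.0 kcal/mol, becomes 7.8 kcal/mol in free energy: the correction amounts to +2.8 kcal/mol. 65 of this class's steps give a median correction of +2.3 kcal/mol; their middle four fifths span +1.5 kcal/mol to +3.5 kcal/mol; the step told here lies inside that range. The rule to carry over: electronic barrier plus 2.3 kcal/mol gives the barrier in free energy, within 1.2 kcal/mol for at least four in five counted steps. This step's own sum, 7.3 kcal/mol, misses the computed 7.8 kcal/mol by 0.5 kcal/mol: inside the margin.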